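Faced with `Oc1ncnc2c1nnn2[C@H]1c2ccccc2C[C@@H]1[OH:4].CC(C)[C:2](=O)[n+:6]1ccc(N2CCCC2)cc1.CC(C)C(=O)[O-:3]>>CC(C)[C:2](=O)[O:4][C@H]1Cc2ccccc2[C@@H]1n1nnc2c(O)ncnc21.CC(C)C(=O)[OH:3].c1c[n:6]ccc1N1CCCC1`, the forecaster thought of a strongly activated electrophile, because the pyridinium was a cation and a good leaving group. The step is an acyl transfer from an acyl pyridinium ion to an alcohol, with a carboxylate taking the proton. The forecaster was given the drawings, the changing bonds, the method and the questions, but no number.

I follow its reasoning one step at a time. The forecaster reasoned that the pyrrolidine ring would temper the activation. It expected the isobutyrate to stand next to the hydroxyl group as a base in place. The forecaster argued that this tight ion pair would stabilise the reactants. It thought the isopropyl group at C2 and the heterocycle beside the hydroxyl group would add hindrance. It judged that the activation and the waiting base would ease the barrier, while the ion pair and the hindrance would keep it from being negligible.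

Now the transition state, as the forecaster pictured it. It expected tetrahedral character at C2. O4-C2 should be formed to a good degree and still long. The forecaster argued that attack needs an alkoxide-like oxygen. H4 should therefore sit mainly on O3, with H4-O3 only a little stretched beyond a normal hydroxyl bond.

Now I read the drawing myself. O4 carries H4 on a five-membered ring fused to a benzene ring. C2 is the carbonyl carbon of the isobutyryl group, bonded to N6 of the pyridinium ring. O3 belongs to the isobutyrate. O4-C2 forms, H4-O3 forms, C2-N6 breaks and O4-H4 breaks.

Energy comes next. Behind the geometries and energies stands a neural network potential, OrbMol v2. The potential imitates ωB97M-V/def2-TZVPD. Every electronic energy includes a correction from a small network trained on like steps at the potential's target DFT level. The measure is gas-phase electronic energy, from the minimum on the reactant side; in that minimum the molecules lie together as one complex. I note a reaction energy of -12.2 kcal/mol from the first minimum to the last, the products staying together as one complex. For the climb I write down a barrier that comes to 7.9 kcal/mol. The blind forecast of 12.0 kcal/mol for the barrier was 4.1 kcal/mol too high. The start is one located arrangement of the partners, in one conformer, which need not be the lowest.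

Now the geometry. GFN2-xTB gave the Wiberg bond orders. I begin with the new carbon-oxygen bond. The optimised structure has O4-C2 of length 2.06 Å in the transition state. The forecast of 1.75 Å for O4-C2 proved 0.31 Å too short. I add a bond order of 0.27 for O4-C2. In the product I see O4-C2 at 1.37 Å at the product end.

I turn to the bond that joins the acyl carbon to the pyridinium nitrogen. Here I read C2-N6 at 1.47 Å at the start of the path and C2-N6 at 1.52 Å at the saddle. I record a bond order of 0.84 for C2-N6.

The hydroxyl bond is my next stop. The computation yields an O4-H4 distance of 1.01 Å at the reactant end of the path and O4-H4 at 1.35 Å at the transition state. I take down a bond order of 0.24 for O4-H4.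

One bond remains, the one that the proton makes to the isobutyrate. I note a bond order of 0.58 for H4-O3. The product has H4-O3 measuring 0.98 Å at the end of the path. The saddle point has H4-O3 measuring 1.10 Å. The forecast of 1.10 Å for H4-O3 proved right to the printed digit. Zero-point energy is left out of the electronic energies, and a hydrogen moves in this step. The path ends with the pyridine off the carbon, and a shallow adduct in between cannot be ruled out at the reference level.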